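`CC[N+:6](=[CH2:7])[O-:8].CO[CH:5]=[CH2:2]>>CC[N:6]1[CH2:7][C@H:5](OC)[CH2:2][O:8]1`

`c1ccc([N+:6](=[CH2:7])[O-:8])cc1.CO[CH:5]=[CH2:2]>>CO[C@H:5]1[CH2:7][N:6](c2ccccc2)[O:8][CH2:2]1`

As drawn, from left to right, either reaction is a 1,3-dipolar cycloaddition of a nitrone to an alkene.

Same in both: the alkene is methyl vinyl ether, with its methoxy group on C5 and a bare methylene end at C2. The nitrone core is also shared: C7 is a methylene end double-bonded to N6, which carries the formal plus charge, and O8 sits on N6 with the formal minus charge. Two new bonds form, in both reactions alike: C7-C5 forms and O8-C2 forms. C7-N6 drops to a single bond and C5-C2 drops to a single bond; nothing breaks outright as drawn. The one change is the group on N6: the ethyl member has an ethyl group there, joined through its methylene carbon, and the phenyl member has a phenyl ring, joined through a ring carbon. That group sits directly on N6, an atom that takes part in neither new bond, and N6 is the neighbour of both C7 and O8, which each gain one. Each product is a neutral saturated five-membered ring, an isoxazolidine, running N6, C7, C5, C2, O8 and back to N6, with the methoxy group on C5 and the ethyl or phenyl group still on N6.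

At 1.0 kcal/mol or less a gap counts as too close to call; the barriers are given in electronic energy, in the gas phase; the zero of both barriers is the separated molecules; no structure is optimised anew for either level: the geometries are those of B3LYP-D3(BJ)/def2-SVP.

The ethyl member's barrier stands at 21.4 kcal/mol and the phenyl member's at 18.0 kcal/mol at B3LYP/def2-SVP; the phenyl member's is the lower by 3.4 kcal/mol.

At B3LYP-D3(BJ)/def2-SVP the calculation gives 14.9 kcal/mol for the ethyl member and 9.8 kcal/mol for the phenyl member: the two lie 5.1 kcal/mol apart, and the phenyl member has the lower barrier.

From B3LYP/def2-SVP to B3LYP-D3(BJ)/def2-SVP the ethyl member's barrier moves by -6.5 kcal/mol and the phenyl member's by -8.2 kcal/mol; with its sign, as the phenyl member's barrier less the ethyl member's, the gap reads -3.4 kcal/mol and then -5.1 kcal/mol: a move of 1.7 kcal/mol.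

Taking the counted pairs of the class together, 348 pairs of 443 reactions, barriers move by 8.8 kcal/mol in the median, gaps by 0.5 kcal/mol, each taken without its sign; in eight of ten pairs the gap moves by 0.9 kcal/mol at most; 245 of the pairs have a gap that is called at B3LYP/def2-SVP: at B3LYP-D3(BJ)/def2-SVP the order is kept in 228 of these, turned round in none and too close to call in 17; this pair is one of those counted.

When a further pair of the class is taken up, the gap at B3LYP-D3(BJ)/def2-SVP is estimated as the gap at B3LYP/def2-SVP, plus or minus 0.9 kcal/mol in eight cases of ten; against a gap's 0.5 kcal/mol, a barrier's own median move is 8.8 kcal/mol: twice as much or more; what is counted is what the change of level does to a pair's gap, not the error of either level.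

This pair's own move of the gap, 1.7 kcal/mol, lies beyond the 0.9 kcal/mol that covers eight cases of ten; the phenyl member has the lower barrier at B3LYP/def2-SVP and at B3LYP-D3(BJ)/def2-SVP alike: the order holds.

How often such an estimate holds was counted on some computed cases of the class; for further cases it may hold less often.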